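The groups at the reacting atoms can be read from the reaction as drawn: `Fc1c(F)c(F)c([C:3]([CH:9]=[C:8]=[O:6])=[O:4])c(F)c1F.C[C:7]#[CH:2]>>C[c:7]1[o:4][c:3](-c2c(F)c(F)c(F)c(F)c2F)[cH:9][c:8](=[O:6])[cH:2]1`. The step drawn here, read from left to right, is a [4+2] cycloaddition of an alpha-oxoketene with an alkyne to a 4H-pyran-4-one. In `[O:6]=[C:8]=[CH:9][C:3](=[O:4])c1c(F)c(F)c(F)c(F)c1F` a pentafluorophenyl group is bonded to the carbonyl carbon C3, which bears O4 and is joined to C9. C9 carries one hydrogen, and C8 is double-bonded to both C9 and O6. The second reactant, `[CH:2]#[C:7]C`, is propyne: the internal alkyne carbon C7 bears the methyl group, and the terminal alkyne carbon C2 bears one hydrogen. Two bonds form. O4-C7 joins the oxygen of the aryl ketone carbonyl to the methyl-bearing alkyne carbon, and C8-C2 joins the ketene carbon that bears O6 to the terminal alkyne carbon. O4-C3 drops to a single bond, C3-C9 rises to a double bond, and C9-C8 drops to a single bond. C7-C2, a triple bond in the alkyne, is a double bond in `C[c:7]1[cH:2][c:8](=[O:6])[cH:9][c:3](-c2c(F)c(F)c(F)c(F)c2F)[o:4]1`. That product has a six-membered ring made up of C7, O4, C3, C9, C8 and C2, with O4 as its one heteroatom. The methyl group and the pentafluorophenyl group stand on the two ring carbons next to O4, and O6 stands on C8, across the ring from O4, between the two ring carbons that carry hydrogen. Every structure stays as optimised in the gas phase; a solvent model changes the energy alone; every barrier is taken from the separated molecules; all barriers rest on electronic energies from B3LYP-D3(BJ)/def2-SVP. From the gas phase to a conductor-like polarizable continuum model of toluene this step's barrier goes from 10.9 kcal/mol to 12.1 kcal/mol: a change of +1.2 kcal/mol. In the class as counted, 277 steps, the same change of medium shifts the barrier by +1.4 kcal/mol in the median, and by +0.8 kcal/mol to +1.8 kcal/mol in eight of ten; this step is one of the counted; it lies within that span. With a further step of the class in view, the barrier in the conductor-like model of toluene is estimated as the one in the gas phase plus 1.4 kcal/mol; the margin on that is 0.6 kcal/mol, the farthest that the span runs from its median; the margin takes up the spread of the shift: how near a continuum model comes to a real solvent is another matter. Worked through for this step, 10.9 kcal/mol plus 1.4 kcal/mol equals 12.3 kcal/mol; the barrier computed in the conductor-like model of toluene is 12.1 kcal/mol; the gap, 0.2 kcal/mol, lies inside the margin; with nothing added the gap would be 1.2 kcal/mol. This step's gas-phase barrier is better taken from ωB97M-V/def2-TZVP, which on the same geometries gives 18.2 kcal/mol.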